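Which bonds change in the step `[H]/N=[C:6](\N)[C:9](=[O:4])[N:1](C)O>>[O+:4]#[C-:9].[H]/N=[C:6](\N)[N:1](C)O`, and what does each reacting atom carry? A class here gathers steps in which the same bonds change; in this step a carbon-nitrogen bond forms, a carbon-carbon bond breaks, a carbon-nitrogen bond breaks and a carbon-oxygen double bond becomes a triple bond; its fellow members are steps that start from one molecule, from a public data set, recomputed here. The sorting looks at the changing bonds and at which of them share an atom, at nothing beyond in the molecule; the members hold up to 10 non-hydrogen atoms. C6 carries an imine nitrogen with one hydrogen and an amino group, which makes it an amidine carbon. Next to it stands C9, a carbonyl carbon double-bonded to O4. On the other side of C9 lies N1, an amide nitrogen that carries a methyl group and a hydroxyl group. The reactant is a single neutral molecule with no ring as drawn, and its reacting atoms form the chain C6, C9, N1 with C9 in the middle. Two bonds break in this step, C9-C6 and N1-C9, and C9 keeps O4 as its sole partner. C9-O4 rises to a triple bond. N1-C6 forms, a new bond between the two atoms on either side of C9. At the saddle point N1, C6 and C9 form a three-membered ring, and O4 lies outside it. One molecule gives two. The first product is carbon monoxide, drawn with a positive charge on O4 and a negative charge on C9. In the second product C6 now bears three nitrogens, with N1 as the new one. One level throughout, B3LYP-D3(BJ)/def2-SVP, geometries and harmonic frequencies included; 298.15 K, an ideal gas at 1 atm; in this class one molecule passes through the saddle point; each barrier is taken from the minimum at the reactant end of the path. To reach a free energy of activation the electronic barrier is corrected for zero-point energy, for thermal enthalpy and, through minus the temperature times its change, for entropy. A correction of -2.7 kcal/mol leads from this step's barrier of 89.4 kcal/mol in electronic energy to 86.7 kcal/mol in free energy. The class is counted over 61 steps: their median correction is -2.4 kcal/mol, and four in five of them fall between -3.4 kcal/mol and -1.4 kcal/mol; the step told here lies inside that range. With only the electronic barrier of a further step in hand: take off 2.4 kcal/mol, keep 1.0 kcal/mol as margin; at least four of five counted steps lay inside. The rule's answer for this step is 87.0 kcal/mol, the calculated barrier 86.7 kcal/mol; they part by 0.3 kcal/mol: inside the margin.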